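In `CC(C)(C)O[C@@:4]1(C)[C:1](C)=[CH:8][C:5]1=O>>CC(C)(C)O/[C:4](C)=[C:1](/C)[CH:8]=[C:5]=O` the bond that has to be broken is C5-C4, and every bond drawn on the right joins atoms already bonded on the left. The step drawn here, read from left to right, is an electrocyclic ring opening of a cyclobutenone to a vinylketene. The reactant is a four-membered carbon ring holding a ketone and one ring double bond. Its ring atoms run from C4 through C1 and C8 to the carbonyl carbon C5, which closes back onto C4. C4 is a stereocentre and carries a tert-butoxy group and a methyl group, C1 carries a methyl group, and C8 carries one hydrogen. The product is an open chain. As C5-C4 breaks, C1-C4 rises to a double bond, C8-C1 drops to a single bond, and C5-C8 rises to a double bond. C5 ends the chain as the central carbon of the ketene unit, double-bonded to C8 on one side and to its oxygen on the other. C4 is now an alkene carbon, its stereocentre gone. The new alkene is drawn with its two methyl groups on the same side, which places the tert-butoxy oxygen on the side of C8. The geometries come from B3LYP-D3(BJ)/def2-SVP and stay the same at both levels; by reaction energy is meant the difference between the reactant and the product, each at its lowest located minimum; the energies are electronic, in the gas phase. From B3LYP-D3(BJ)/def2-SVP to ωB97M-V/def2-TZVP this step's reaction energy goes from -4.3 kcal/mol to -1.2 kcal/mol; the shift is +3.1 kcal/mol. Over 919 counted steps of this class, the same change of level shifts the reaction energy by +2.6 kcal/mol in the median, by +1.2 kcal/mol to +4.1 kcal/mol in eight of ten; this step, one of those counted, lies inside that span. Given a further step of the class, the estimate of the reaction energy at ωB97M-V/def2-TZVP is the value at B3LYP-D3(BJ)/def2-SVP plus 2.6 kcal/mol, with a margin of 1.5 kcal/mol (how far that span reaches from its median); the margin is on the shift between the two levels alone, not on how accurate either level is. Applied to this step, the rule turns -4.3 kcal/mol into -1.7 kcal/mol (plus 2.6 kcal/mol); at ωB97M-V/def2-TZVP the calculation gives -1.2 kcal/mol, a gap of 0.5 kcal/mol, inside the margin.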